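In `COC(=O)[C:4]#[N+:8][S-:3].O=C(c1ccco1)[CH:9]=[CH2:6]>>COC(=O)[C:4]1=[N:8][S:3][C@@H:9](C(=O)c2ccco2)[CH2:6]1`, a methyl ester group stands on C4 and a ketone carbonyl group stands on C9, and that carbonyl carbon also carries a furan ring. As drawn, from left to right, this step is a 1,3-dipolar cycloaddition of a nitrile sulfide to an alkene.

The left side holds two separate molecules. The nitrile sulfide is a chain of three atoms, C4, N8 and S3: C4 is triple-bonded to N8, N8 carries a formal positive charge, and S3, bonded to N8, carries a formal negative charge. The alkene partner is a ketone with two groups on its carbonyl carbon: the furan ring, joined through the ring carbon next to the ring oxygen, and a vinyl unit, in which C9 bears one hydrogen and C6 is a methylene end.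

The right side holds one molecule, with a five-membered ring made of C4, N8, S3, C9 and C6 and with no formal charges. Two bonds are new in it. C4-C6 forms between the carbon bearing the ester group and the methylene end of the alkene. S3-C9 forms between the sulfur and the carbon bearing the ketone carbonyl group. C6-C9 drops to a single bond. C4-N8, a triple bond on the left, is drawn as a double bond in the ring. No bond is drawn as broken outright. N8 has two neighbours, C4 and S3, and S3 has two neighbours, N8 and C9. C9 has four different neighbours, namely hydrogen, S3, C6 and the carbonyl carbon, and the product is drawn with one configuration at that centre.

Electronic energies in the gas phase are used throughout; each reaction energy is taken between the separate, relaxed molecules of the two sides; only the level of the energy changes: the geometries are those of B3LYP-D3(BJ)/def2-SVP. This step's reaction energy reads -53.9 kcal/mol at M06-2X/def2-TZVP and -59.3 kcal/mol at ωB97M-V/def2-TZVP, a shift of -5.4 kcal/mol. For this class (792 counted steps), the shift has its median at -6.0 kcal/mol; -6.6 kcal/mol to -5.3 kcal/mol holds eight of ten; this step is among those counted and lies inside that span. For a further step of this class, the estimate of the reaction energy at ωB97M-V/def2-TZVP is the value at M06-2X/def2-TZVP less 6.0 kcal/mol; the margin is 0.7 kcal/mol, that span's farthest reach from its median; the margin is on the shift between the two levels alone, not on how accurate either level is. Worked on this step, -53.9 kcal/mol less 6.0 kcal/mol makes -59.9 kcal/mol, against -59.3 kcal/mol at ωB97M-V/def2-TZVP, a gap of 0.6 kcal/mol, inside the margin.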